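`CO[C:2](C)=[C:8]=O.FC(F)[CH:1]=[O:3]>>CO[C@@:2]1(C)[C:8](=O)[O:3][C@@H:1]1C(F)F`

`CC(C)[C:2](C)=[C:8]=O.FC(F)[CH:1]=[O:3]>>CC(C)[C@:2]1(C)[C:8](=O)[O:3][C@H:1]1C(F)F`

As drawn, from left to right, either reaction is a [2+2] cycloaddition of a ketene with a carbonyl compound to a beta-lactone.

One swap separates the two: the methoxy member carries a methoxy group on C2 of the ketene, and the isopropyl member carries an isopropyl group at that position. The changed group sits directly on a reacting atom, as C2 gains a bond. It is attached through its oxygen in the methoxy member and through its central carbon in the isopropyl member. Everything else is shared. C2 also holds a methyl group and is double-bonded to C8, the central ketene carbon, which carries the terminal oxygen. The partner is difluoroacetaldehyde: C1 is the aldehyde carbon, with one hydrogen and a difluoromethyl group, and it is double-bonded to O3. Two bonds form, C2-C1 and C8-O3. C2-C8 drops to a single bond, and C1-O3 drops to a single bond. Each product has a four-membered lactone ring. Round the ring the atoms run C2, C8, O3, C1. C8 is the ring carbonyl carbon, still holding its terminal oxygen. C2 and C1 are stereocentres as drawn.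

The zero of both barriers is the separated molecules; one set of geometries, from B3LYP-D3(BJ)/def2-SVP, serves both levels; electronic energy and the gas phase hold for every barrier here; two barriers that lie 1.0 kcal/mol or less apart count as too close to call.

The methoxy member comes to a barrier of 8.7 kcal/mol at B3LYP-D3(BJ)/def2-SVP, the isopropyl member to one of 18.4 kcal/mol; between the two lies a gap of 9.7 kcal/mol, the methoxy member being the lower.

The barriers at ωB97M-V/def2-TZVP are 13.7 kcal/mol for the methoxy member and 21.6 kcal/mol for the isopropyl member: the methoxy member has the lower one, by 7.9 kcal/mol.

With the change of level the methoxy member's barrier moves by +5.0 kcal/mol and the isopropyl member's by +3.2 kcal/mol: the gap (the isopropyl member's barrier less the methoxy member's) goes from +9.7 kcal/mol to +7.9 kcal/mol and so moves by 1.8 kcal/mol.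

Taking the counted pairs of the class together, 461 pairs of 357 reactions, barriers move by 4.7 kcal/mol in the median, gaps by 0.7 kcal/mol, each taken without its sign; in eight of ten pairs the gap moves by 1.5 kcal/mol at most; where the gap is called at B3LYP-D3(BJ)/def2-SVP, in 338 pairs, the order holds at ωB97M-V/def2-TZVP in 306, turns in 4 and is too close to call in 28; this pair is one of those counted.

Where a further pair of the class comes in, the gap at B3LYP-D3(BJ)/def2-SVP stands for the gap at ωB97M-V/def2-TZVP, give or take 1.5 kcal/mol in eight cases of ten; the barriers themselves move at least twice as far: 4.7 kcal/mol in the median against 0.7 kcal/mol; the 1.5 kcal/mol comes from the spread of the gaps' moves and holds nothing of the error of either level.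

For this pair the gap's move is 1.8 kcal/mol: beyond the 1.5 kcal/mol of eight in ten; the methoxy member has the lower barrier at B3LYP-D3(BJ)/def2-SVP and at ωB97M-V/def2-TZVP alike: the order holds.

How often such an estimate holds was counted on some computed cases of the class; for further cases it may hold less often.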